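Student: How high is the barrier when the methyl group moves from nitrogen to the acyl carbon in `O=[C-:5]/[CH:4]=[CH:6]\[N+:2](=[CH2:3])[CH3:8]`, and what does the saddle point look like?

Tutor: Let us begin where a forecaster began who saw only the drawn structures. The forecaster pictured an internal displacement at a methyl carbon. It reasoned that the methyl group would leave a positively charged nitrogen and land on a negatively charged carbon. The forecaster argued that the ring of reacting atoms would forbid the straight line of attack that a displacement wants, and it thought that this bent approach would add to the cost. The forecaster judged the anionic carbon to be a strong nucleophile, and it judged the nitrogen to be a good leaving group. Both features were expected to make the transfer cheaper. The forecaster also reasoned that the reactant carries separated charges while the product is neutral, so it expected a large release of energy. From that release it inferred that the transition state would come early. The bond to nitrogen should then be stretched only a little, and the new bond should still be long. Weighing all this, the forecaster expected a barrier below that of an unassisted methyl shift.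

Now read the structures yourself. In the reactant, N2 carries the methyl carbon C8, a double bond to C3 and a single bond to C6. C6 is joined to C4 by a double bond, and C4 is joined to C5, the carbon with the formal negative charge and the oxygen. In the product `O=[C:5](/[CH:4]=[CH:6]\[N:2]=[CH2:3])[CH3:8]` the methyl group stands on C5. C8-N2 breaks and C8-C5 forms. The reacting atoms C5, C4, C6, N2 and C8 form a ring of five atoms at the transition state.

Geometry comes next. The bond that has to go starts as C8-N2 at 1.47 Å at the reactant end of the path, and the optimised saddle point has C8-N2 at 2.08 Å at the transition state. On this distance, the forecast of 1.98 Å for C8-N2 is 0.10 Å shorter than the calculated value and counts as a hit. Turn to the other side of the methyl carbon. There the same structure shows C8-C5 at 2.41 Å, against C8-C5 at 1.52 Å at the product end of the path. The blind forecast of 2.15 Å for C8-C5 at the transition state is 0.26 Å shorter than the calculated value.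

Lengths alone leave open how much bonding is present, and for that we need a convention: charges are IAO charges and bond orders are Wiberg bond orders in the IAO basis, at B3LYP-D3(BJ)/def2-SVP. At the saddle point the analysis finds C8-N2 with a bond order of 0.41 at the transition state and C8-C5 with a bond order of 0.23. Expressed as progress, C8-N2 stands at 58% of its change in bond order, while C8-C5 stands at 23% of its change in bond order. As for the sequence, along the path C8-N2 changes before C8-C5, and the path has a single stage. The migrating carbon itself carries -0.28 e on C8 at the reactant end of the path and -0.47 e on C8 at the transition state. Averaging over the pair of bonds, the two forming and breaking bonds have made 40% of their change in bond order on average. Concerning where the saddle point lies on the path: the blind forecast that the transition state would be early does not hold: the saddle point is central.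

Your question about the height remains. A word on bookkeeping: energies are given in electronic energy at ωB97M-V/def2-TZVP//B3LYP-D3(BJ)/def2-SVP in the gas phase, unless something else is named, and a barrier is counted from the minimum at the reactant end of the path. The end points are separated by a reaction energy in electronic energy between the minima at the two ends of the path at ωB97M-V/def2-TZVP//B3LYP-D3(BJ)/def2-SVP in the gas phase that comes to -43.3 kcal/mol. For the climb, the calculation gives a barrier in electronic energy above the minimum at the reactant end of the path at ωB97M-V/def2-TZVP//B3LYP-D3(BJ)/def2-SVP in the gas phase that comes to 41.6 kcal/mol. Set against that number, the blind forecast of 28.0 kcal/mol for the barrier in electronic energy above the minimum at the reactant end of the path at ωB97M-V/def2-TZVP//B3LYP-D3(BJ)/def2-SVP in the gas phase lies 13.6 kcal/mol under the calculated value.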